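The bonds to be made and the bonds whose order changes are named by atom label in the reaction `CCC/[C:5](C)=[S+:2]/[O-:8].CCOC(=O)[C:4]#[CH:7]>>CCC[C@:5]1(C)[S:2][O:8][CH:7]=[C:4]1C(=O)OCC`. Two bonds form, C5-C4 and O8-C7, and no bond breaks. C5-S2 drops to a single bond. C4-C7 is a triple bond on the left of the arrow and a double bond on the right. S2-O8 is drawn as a single bond on both sides. In the sulfur-bearing reactant, C5 carries a methyl group and a propyl group and is double-bonded to S2, and S2 carries O8. The drawing gives S2 a formal positive charge and O8 a formal negative charge. C5, S2 and O8 thus make a chain of three atoms with C5 and O8 as its ends. The other reactant is an alkyne: C7 is its terminal carbon and holds a hydrogen, and C4 carries the ester group. The two ends of the chain meet the two ends of the triple bond, C5 joining C4 and O8 joining C7, so this is a cycloaddition of a three-atom unit to a two-atom unit. The product is a five-membered ring running C5, S2, O8, C7, C4, with sulfur and oxygen as neighbours and no formal charges. The ester group stays on C4, next to C5, and the hydrogen stays on C7, next to O8. C5 is now a ring carbon with four different substituents, drawn with one defined configuration. At the saddle point the reacting atoms form a ring of five atoms. How high is the barrier of this step? No structure was relaxed in a solvent: each number there rests on single points at the gas-phase geometries and is set against the gas phase; energies are electronic, at B3LYP-D3(BJ)/def2-SVP, the barrier counted from the complex of the two partners; 0.5 kcal/mol or less counts as about the same. The calculation gives this step a barrier of 15.6 kcal/mol in the gas phase. In acetonitrile the conductor-like model raises the barrier by 1.1 kcal/mol and SMD raises it by 0.7 kcal/mol. In toluene the conductor-like model raises the barrier by 0.6 kcal/mol and SMD raises it by 0.3 kcal/mol: the second counts as about the same as in the gas phase. Between the two solvents in the conductor-like model the barrier differs by 0.5 kcal/mol, which counts as about the same. The charges are IAO charges. The labelled atoms are C5, S2 and O8 of the sulfur-bearing reactant and C4 and C7 of the alkyne; C5-C4 and O8-C7 form, C5-S2 drops to a single bond, and C4-C7 goes from a triple to a double bond. The labelled atoms bear 0.48 e less charge, whatever its sign, at the transition state than at the reactant end of the path. Take 100 steps computed alike whose labelled atoms bear over 0.10 e less charge, signs aside, at the transition state: acetonitrile in the conductor-like model lowers the barrier in 31 of them, leaves it about the same in 36 and raises it in 33; this step is among the 33 with the higher barrier; in SMD acetonitrile raises this step's barrier. Oxidised sulfur needs a larger basis than def2-SVP. On the same geometries the more reliable ωB97M-V/def2-TZVP gives this step a gas-phase barrier of 23.6 kcal/mol.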